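On seeing `[H]/N=N\[C:6](=O)[CH2:9][C:3](=O)[OH:8]`, the forecaster thought of a four-centre fragmentation. The hydroxyl oxygen O8 sits on the carboxyl carbon C3, the methylene carbon C9 joins C3 to the acyl carbon C6, and C6 carries the diazenyl group. The products are the ketene `O=[C:3]=[CH2:9]` and the acid `[H]/N=N\[C:6](=O)[OH:8]`. To get there, C6-O8 forms, C9-C6 breaks and C3-O8 breaks, and the four reacting atoms make a ring of four at the transition state.

How high would the climb be? The forecaster reasoned that a four-centre arrangement should be poorly aligned for orbital overlap, so that the climb should be a costly one. It thought that the diazenyl group would make C6 receptive to the incoming oxygen, and that the carbonyl group on C3 would help the developing ketene. In the forecaster's view neither effect would remove the intrinsic cost of the small ring.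

Where would the saddle point lie? The forecaster expected the fragmentation into two molecules, one of them a cumulene, to cost energy, and it reasoned that this would push the transition state toward the product side. Both breaking bonds should then be stretched well past their starting lengths, with the new bond to oxygen expected to be fairly short already. The forecaster concluded that the transition state would be late.

Now to the optimised geometries, taking the carbon-oxygen bond that breaks as the opening question. The starting structure has C3-O8 measuring 1.35 Å at the reactant end of the path, and the saddle point has C3-O8 measuring 2.07 Å at the transition state. On this distance, the forecast of 1.90 Å for C3-O8 is 0.17 Å shorter than the calculated value.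

What of the carbon-carbon bond? The calculation finds C9-C6 measuring 1.50 Å at the reactant end of the path and then C9-C6 measuring 1.63 Å at the transition state. The forecast of 2.05 Å for C9-C6 is 0.42 Å longer than the calculated value.

The bond that forms comes next. The computed saddle point shows C6-O8 measuring 1.55 Å, and the far end of the path shows C6-O8 measuring 1.32 Å at the product end of the path.

What does the climb cost? As a convention for what comes next, energies are given in electronic energy at ωB97M-V/def2-TZVP//B3LYP-D3(BJ)/def2-SVP in the gas phase, unless something else is named, and a barrier is counted from the minimum at the reactant end of the path. The step has a barrier of 58.0 kcal/mol in electronic energy above the minimum at the reactant end of the path at ωB97M-V/def2-TZVP//B3LYP-D3(BJ)/def2-SVP in the gas phase. Set against this number, the blind forecast of 58.0 kcal/mol for the barrier in electronic energy above the minimum at the reactant end of the path at ωB97M-V/def2-TZVP//B3LYP-D3(BJ)/def2-SVP in the gas phase is exactly the calculated value and counts as a hit. The calculation also returns a reaction energy of 25.1 kcal/mol in electronic energy between the minima at the two ends of the path at ωB97M-V/def2-TZVP//B3LYP-D3(BJ)/def2-SVP in the gas phase.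

How far has each bond come at the top of the path? A word on the scale is needed here: bond orders are Wiberg bond orders in the IAO basis and charges are IAO charges, at B3LYP-D3(BJ)/def2-SVP. For the bond from C3 to oxygen, C3-O8 has made 78% of its change in bond order at the transition state. For the new bond, C6-O8 has made 61% of its change in bond order. For the carbon-carbon bond, C9-C6 has made 23% of its change in bond order, and the bond order of C3-O8 at the transition state, 0.24, is smaller than that of C9-C6, 0.76. As for the sequence, along the path C3-O8 changes before C9-C6, and the path runs in one stage.

One question remains, the place of the saddle point along the path. On average the three forming and breaking bonds stand at 54% of their change in bond order at the transition state. The blind forecast that the transition state would be late does not hold: the saddle point is central.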